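The three-atom molecule `[CH:7]#[N+:1][CH2-:4]` bears a hydrogen on its carbon end C7, and N1 links C7 to the methylene end C4. The cyclohexene `FC(F)[C:6]1=[CH:9]CCCC1` has its ring double bond between C6 and C9; C6 carries the difluoromethyl group, and C9 carries a hydrogen. In the second member the three-atom molecule is `C[C:7]#[N+:1][CH2-:4]`, with a methyl group on C7, and the cyclohexene is the same. The reaction of the hydrogen member is drawn as `[CH:7]#[N+:1][CH2-:4].FC(F)[C:6]1=[CH:9]CCCC1>>FC(F)[C@@:6]12CCCC[C@@H:9]1[CH:7]=[N:1][CH2:4]2`. In it C7-C9 and C4-C6 form, C9-C6 drops to a single bond, and N1-C7 drops from a triple to a double bond. The varied group stands directly on C7, an atom that gains a bond, while C4-C6 closes at the opposite end of the three-atom molecule.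

The forecaster reasoned that the methyl group would be a weak donor. It expected this to raise the filled orbital of the three-atom molecule and to help the reaction slightly. Against that, the methyl group would have to pass close to the ring hydrogens and the difluoromethyl group as C7 reaches C9. The forecaster thought that the methyl group would also stabilize the starting molecule somewhat and make the bending on the way to the transition state a little more costly. The forecaster judged that these penalties would outweigh the small donor effect. It expected the hydrogen member to have the lower barrier and put a guess on the gap.

The setting, unless another is named: electronic energy, ωB97M-V/def2-TZVP//B3LYP-D3(BJ)/def2-SVP, the gas phase, with a barrier measured from the separated molecules. The blind forecast that the hydrogen member would have the lower barrier does not hold: the barrier in electronic energy above the separated molecules at ωB97M-V/def2-TZVP//B3LYP-D3(BJ)/def2-SVP in the gas phase for the methyl member, 8.6 kcal/mol, is lower than that for the hydrogen member, 10.3 kcal/mol. As to the size of the gap, the blind forecast of 1.5 kcal/mol for the gap by which the hydrogen member would lie below the other, both barriers taken in electronic energy above the separated molecules at ωB97M-V/def2-TZVP//B3LYP-D3(BJ)/def2-SVP in the gas phase, came out 3.2 kcal/mol too large. From one member to the other, the barrier in electronic energy above the separated molecules at ωB97M-V/def2-TZVP//B3LYP-D3(BJ)/def2-SVP in the gas phase of the methyl member lies 1.7 kcal/mol below that of the hydrogen member.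

The transition states come next, taken bond by bond. By bond order is meant the Wiberg bond order in the IAO basis, by charge the IAO charge, at B3LYP-D3(BJ)/def2-SVP. The varied group stands on C7, and the bond to ask about then is C7-C9. The two members are about the same in the C7-C9 distance, the charge on C9 and the charge on C6, all at the transition state. The bond at the opposite end is C4-C6, and C4-C6 at the transition state of the hydrogen member, 2.45 Å, is shorter than that bond at the transition state of the methyl member, 2.50 Å. At the transition state of the hydrogen member, C7-C9 and C4-C6 are about equally far along, and at the transition state of the methyl member, C7-C9 and C4-C6 are about equally far along. On the position along the path, the transition state is early in both members. At the atom that bears the varied group, the charge on C7 at the transition state of the methyl member, 0.06 e, is more positive than that at the transition state of the hydrogen member, -0.11 e. At the methylene end, the charge on C4 at the transition state of the methyl member, -0.25 e, is more negative than that at the transition state of the hydrogen member, -0.22 e. Where the step ends, the reaction energy in electronic energy between the separate, relaxed molecules of the two sides at ωB97M-V/def2-TZVP//B3LYP-D3(BJ)/def2-SVP in the gas phase for the methyl member, -76.8 kcal/mol, is lower than that for the hydrogen member, -74.4 kcal/mol. One further comparison concerns the barriers. In the calculation, the barrier in electronic energy above the separated molecules at B3LYP-D3(BJ)/def2-SVP in the gas phase for the methyl member, 4.9 kcal/mol, is lower than that for the hydrogen member, 6.9 kcal/mol.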